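The bonds to be made and broken can be read straight off the drawing: `C[C:2](=[CH2:6])[C:8](F)=[CH2:4].Fc1ccc(C[CH:1]=[O:3])cc1>>C[C:2]1=[C:8](F)[CH2:4][O:3][C@@H:1](Cc2ccc(F)cc2)[CH2:6]1`. Two new bonds form, C6-C1 and C4-O3. C6 is the methylene carbon on C2, the carbon that carries the methyl group, and it ends up bonded to C1, the aldehyde carbon with the fluorobenzyl group on it. C4 is the methylene carbon on C8, the carbon that carries the fluorine, and it ends up bonded to the aldehyde oxygen O3. Nothing in the drawing is cut apart outright; the rest of the change lies in the double bonds. C1-O3 drops to a single bond, C6-C2 drops to a single bond, and C8-C4 drops to a single bond, while C2-C8 rises to a double bond. The product is a six-membered ring of C1, O3, C4, C8, C2 and C6, with the fluorine still on C8 and the methyl group still on C2.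

As drawn, from left to right, this step is a hetero-Diels-Alder reaction of a diene with a heterodienophile.

The saddle point and the minima on both sides were optimised at B3LYP-D3(BJ)/def2-SVP. The transition state found there is exo, and its reacting atoms form a ring of six atoms. Each other level here is a single point on those structures. A chemist reading a paper sees one barrier with one level beside it, and this step lets us ask how far that number differs from level to level. How high is the barrier at the geometry's own level, what is the energy change on reaching the ring, and what do the other two levels give for this one saddle point?

Energies are given in electronic energy at B3LYP-D3(BJ)/def2-SVP in the gas phase and a barrier is counted from the separated molecules, unless something else is named. To reach the saddle point, the two molecules have to clear a 19.8 kcal/mol barrier at B3LYP-D3(BJ)/def2-SVP in the gas phase, in electronic energy, above the separated molecules. For the ring-forming step as a whole, the calculation has a reaction energy of -28.2 kcal/mol at B3LYP-D3(BJ)/def2-SVP in the gas phase, in electronic energy, between the separate, relaxed molecules of the two sides.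

Now a second level on those structures, ωB97X-D/def2-SVP. The step now has a 22.9 kcal/mol barrier at ωB97X-D/def2-SVP//B3LYP-D3(BJ)/def2-SVP in the gas phase, in electronic energy, above the separated molecules. The ring product comes with a reaction energy of -33.8 kcal/mol at ωB97X-D/def2-SVP//B3LYP-D3(BJ)/def2-SVP in the gas phase, in electronic energy, between the separate, relaxed molecules of the two sides. Set against B3LYP-D3(BJ)/def2-SVP, ωB97X-D/def2-SVP//B3LYP-D3(BJ)/def2-SVP raises the barrier, counted from the separated molecules, by 3.1 kcal/mol; both barriers are in electronic energy in the gas phase.

The third level is ωB97M-V/def2-TZVP, with another functional and another basis set. The saddle point now stands at a 26.5 kcal/mol barrier at ωB97M-V/def2-TZVP//B3LYP-D3(BJ)/def2-SVP in the gas phase, in electronic energy, above the separated molecules. For the ring product, the calculation has a reaction energy of -27.6 kcal/mol at ωB97M-V/def2-TZVP//B3LYP-D3(BJ)/def2-SVP in the gas phase, in electronic energy, between the separate, relaxed molecules of the two sides. Set against B3LYP-D3(BJ)/def2-SVP, ωB97M-V/def2-TZVP//B3LYP-D3(BJ)/def2-SVP raises the barrier, counted from the separated molecules, by 6.7 kcal/mol; both barriers are in electronic energy in the gas phase.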